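One partner is exchanged between the two reactions, while the substrate stays the same: the isopropoxide reacts in `s1cc(nc1-c1c(SC)sc(/C(=N\[H])N)c1)-c1[c:5](nccc1)[Cl:1].C([O-:8])(C)C>>c1ccn[c:5](c1-c1nc(-c2cc(/C(=N\[H])N)sc2SC)sc1)[O:8]C(C)C.[Cl-:1]`, and the 4-fluorophenoxide reacts in `c1ccn[c:5]([Cl:1])c1-c1nc(-c2c(sc(/C(=N\[H])N)c2)SC)sc1.c1(F)cc[c:4]([O-:8])cc1>>c1(-c2nc(-c3[c:5](nccc3)[O:8][c:4]3ccc(cc3)F)cs2)cc(sc1SC)/C(=N\[H])N.[Cl-:1]`. Of the reacting atoms, only O8 belongs to the exchanged partner. It carries the formal negative charge in both partners, and its one neighbour differs: in the isopropoxide O8 is bonded to a saturated carbon bearing two methyl groups, in the 4-fluorophenoxide to the ring carbon C4, which stands para to the fluorine. C5 and Cl1 belong to the substrate, where C5 is the pyridine ring carbon beside the ring nitrogen and bears the chlorine. The thiazole, the thiophene, its methylthio group and its amidine group are the same in both reactions. In each reaction C5-O8 forms and C5-Cl1 breaks in the same step, and chloride stands among the products. The exchange at O8 opens several questions. What happens to the barrier? At the transition state, what happens to the bond that the partner brings, and to the bond that the substrate gives up? And how far apart in energy do the two sides of each reaction lie? Each step is an attack of an anion on a halogen-bearing aromatic carbon.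

For the energies, gas-phase electronic energy is meant, counted from the complex of the two partners. The energies and coordinates were obtained with a neural network potential named OrbMol v2. In the calculation, going from the 4-fluorophenoxide member to the isopropoxide member lowers the barrier by 19.1 kcal/mol, from 21.0 kcal/mol to 1.9 kcal/mol. The bond that the exchanged partner brings is the one to examine now: how far is O8 from C5 at each transition state? The optimised structures answer that C5-O8 at the transition state of the isopropoxide member, 2.15 Å, is longer than that bond at the transition state of the 4-fluorophenoxide member, 1.82 Å. And what of the bond to the chlorine, on the substrate's side? Here C5-Cl1 at the transition state of the isopropoxide member, 1.78 Å, is shorter than that bond at the transition state of the 4-fluorophenoxide member, 1.82 Å. Now the two sides of each reaction: the reaction energy from start to end of the path, with the products still together as one complex for the 4-fluorophenoxide member, -22.3 kcal/mol, is higher than that for the isopropoxide member, -53.6 kcal/mol. A single conformer and arrangement of the partners was followed, and a lower one is not ruled out. The potential was built to copy ωB97M-V/def2-TZVPD. A correction fitted to DFT on related steps lowered the energy of the saddle point by three tenths of a kcal/mol.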